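What could the forecaster see, and what not? It saw the structures, the bonds that change, the level and the medium, and it saw no number of the calculation. The reaction as drawn is `N1(C)CCC(NC(c2[c:2](c(Cl)cc(Cl)c2OC)[O-:3])=O)CC1.[Cl:5][CH2:9]C(=O)NC>>CN1CCC(CC1)NC(=O)c1c(c(cc(Cl)[c:2]1[O:3][CH2:9]C(NC)=O)Cl)OC.[Cl-:5]`. What happens here is a halide displacement at carbon by an aryloxide. The substrate is the anion on the left, with O3 on ring carbon C2, and its partner is the chloroacetamide. In the chloroacetamide, C9 is the methylene carbon that carries Cl5 and is bonded to the amide carbonyl carbon. The bond O3-C9 forms and the bond C9-Cl5 breaks.

What barrier should this pair have? The forecaster reasoned that the charge on O3 would spread into the ring and make the oxygen a fairly weak nucleophile. It argued that the lone pairs of O3 would remain available for attack. The forecaster thought that the amide carbonyl beside C9 would activate that carbon as an electrophile. The saddle point should lie close to the electronic energy of the separated partners or slightly above it. The forecaster expected a free-energy penalty for joining two species to come on top of that. It judged the barrier from these two terms.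

What lengths should the two changing bonds have at the saddle point? The aryloxide and chloride were thought to be similarly stabilised anions. The forecaster reasoned that the saddle point would be fairly central and perhaps slightly late. It guessed one length for the forming O3-C9 and one for the stretched C9-Cl5, with O3-C9 expected to stay clearly longer than in the product.

How high is the barrier? A neural network potential named OrbMol v2 yielded energies and coordinates. Barriers count from the isolated molecules, in gas-phase free energy (298 K, 1 atm, Grimme's treatment of low modes), unless noted. The calculated step has a barrier of 22.1 kcal/mol. The blind guess of 15.0 kcal/mol for the barrier turned out 7.1 kcal/mol too low. The path started from a single starting conformer.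

And the products? On their energy, the computation yields a reaction energy of 19.0 kcal/mol, between the separate, relaxed molecules of the two sides.

What does the saddle point look like around C9? The optimised structure has an angle O3-C9-Cl5 of 176° at the transition state.

How do the bonds at O3 and C9 stand there? Charges and Wiberg bond orders come from GFN2-xTB. The saddle point has a bond order of 0.36 for O3-C9 at the saddle point, a bond order of 0.46 for C9-Cl5 and a bond order of 1.30 for C2-O3.

How is charge shared between the two reactants in that structure? The substrate has given up charge at the saddle point, and the chloroacetamide has taken up charge at the transition state.

What remains are the two lengths. For the forming bond, the computation returns O3-C9 measuring 1.44 Å at the path's end, beside O3-C9 of length 1.99 Å at the saddle. The guess of 1.97 Å for O3-C9 came out 0.02 Å too short. For the breaking bond, the computed structures have C9-Cl5 measuring 1.78 Å at the path's start, beside a C9-Cl5 separation of 2.27 Å at the saddle point. The forecast of 2.27 Å for C9-Cl5 was right to the printed digit. The potential approximates ωB97M-V in def2-TZVPD. In a polar solvent, which stabilises the halide ion, such an alkylation as a rule runs downhill; the uphill reaction energy holds for the gas phase.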